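Begin with the groups on the chain as drawn: `COC(=O)[C:5]([CH2:6][CH2:3][C:9](Cl)=[CH2:4])=[CH2:8]>>COC(=O)[C:5](=[CH2:6])[CH2:8][CH2:4][C:9](Cl)=[CH2:3]`. C5 carries the ester group and C9 carries the chlorine. C3, C4, C6 and C8 are plain methylene carbons, and the two double bonds are C5-C8 and C4-C9. What must change? C4-C8 forms and C3-C6 breaks. C4-C9 drops to a single bond, C5-C8 drops to a single bond, C9-C3 rises to a double bond and C6-C5 rises to a double bond.

The step drawn here, read from left to right, is a Cope rearrangement. The molecules on the two sides of this step are the same, though atoms have changed places: the step is degenerate.

And the shape? At the saddle point the ring of six reacting atoms is a chair.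

What would you guess from the structures alone? The forecaster reasoned that C5 and C9, the central atoms of the two allyl halves, would carry the most radical-like character at the saddle point. It reasoned that the ester group would delocalize an unpaired electron at C5 through its carbonyl. The chlorine should offer a lone-pair interaction and polarizability at C9. The forecaster expected the two groups to cooperate, and it expected a barrier beneath that of the unsubstituted parent chain. The forecaster reasoned that the product would be the same compound as the reactant, and it expected any leftover energy difference to come from a different conformer of the chain alone.

How high is the climb, then? Unless something else is named, an energy here is an electronic energy at ωB97M-V/def2-TZVP on geometries from B3LYP-D3(BJ)/def2-SVP in the gas phase and a barrier is counted from the reactant at its lowest located minimum. The calculation finds a barrier of 31.2 kcal/mol in electronic energy above the reactant at its lowest located minimum at ωB97M-V/def2-TZVP//B3LYP-D3(BJ)/def2-SVP in the gas phase. The blind forecast of 29.0 kcal/mol for the barrier in electronic energy above the reactant at its lowest located minimum at ωB97M-V/def2-TZVP//B3LYP-D3(BJ)/def2-SVP in the gas phase proved 2.2 kcal/mol too low.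

From where else can you count? The minimum at the reactant end of the path is a starting point of its own, and from it you get a barrier of 31.2 kcal/mol in electronic energy above the minimum at the reactant end of the path at ωB97M-V/def2-TZVP//B3LYP-D3(BJ)/def2-SVP in the gas phase.

Now keep the geometries and change the level. On the geometries optimised at B3LYP-D3(BJ)/def2-SVP, the saddle point's and those of the minima on both sides, the barrier in electronic energy above the reactant at its lowest located minimum in the gas phase comes to 25.5 kcal/mol at B3LYP-D3(BJ)/def2-SVP, 28.3 kcal/mol at M06-2X/6-311+G(d,p), 22.8 kcal/mol at PBE0-D3(BJ)/def2-SVP and 31.2 kcal/mol at ωB97M-V/def2-TZVP. What happens if you take the geometry's own level as your reference? From B3LYP-D3(BJ)/def2-SVP to M06-2X/6-311+G(d,p)//B3LYP-D3(BJ)/def2-SVP the barrier, counted from the reactant at its lowest located minimum, rises by 2.8 kcal/mol; both barriers are in electronic energy in the gas phase. And with the other functional? From B3LYP-D3(BJ)/def2-SVP to PBE0-D3(BJ)/def2-SVP//B3LYP-D3(BJ)/def2-SVP the barrier, counted from the reactant at its lowest located minimum, falls by 2.7 kcal/mol; both barriers are in electronic energy in the gas phase.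

Where does the step lead? The ends of the path show a reaction energy that comes to -0.8 kcal/mol in electronic energy between the minima at the two ends of the path at ωB97M-V/def2-TZVP//B3LYP-D3(BJ)/def2-SVP in the gas phase. The two species show a reaction energy that comes to -0.8 kcal/mol in electronic energy between the reactant and the product, each at its lowest located minimum at ωB97M-V/def2-TZVP//B3LYP-D3(BJ)/def2-SVP in the gas phase. The geometry's own level gives a reaction energy that comes to -0.6 kcal/mol in electronic energy between the minima at the two ends of the path at B3LYP-D3(BJ)/def2-SVP in the gas phase. The blind forecast of 0.0 kcal/mol for the reaction energy in electronic energy between the reactant and the product, each at its lowest located minimum at ωB97M-V/def2-TZVP//B3LYP-D3(BJ)/def2-SVP in the gas phase proved 0.8 kcal/mol too high, which counts as a hit.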